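How high is the barrier for this cobalt step? Here is the drawing, start to end: `[CoH:3]<-1(<-[C-:2]#[O+])(<-[C-]#[O+])(<-[CH2:5]=[CH:4]1Cc1c(-c2ccc(OC)cc2)[nH]c2nccnc21)<-[C-]#[O+]>>[Co:3](<-[C-]#[O+])(<-[C-]#[O+])([C@H:4](Cc1c2c(nccn2)[nH]c1-c1ccc(OC)cc1)[CH3:5])<-[C-:2]#[O+]`

What happens here is a hydride shift from cobalt to the end carbon of a bound alkene. An arrow in the drawing shows a ligand atom that lends electrons to the metal, and arrows from neighbouring carbons stand for one side-on hold. The ligands of Co3 at the start include three carbon monoxide ligands, and Co3 also holds H3 and the alkene carbons C4 and C5. The side chain on C4 runs through a methylene group to a fused pair of rings with nitrogens in both, and those rings carry a methoxyphenyl group. At the start C2 stands opposite H3 on Co3. The alkene starts lined up with the bond from Co3 to H3. This is one step of the cycle, from a complex taken as formed. The complex was taken as a singlet throughout. The origin of both energies and geometries is a neural network potential named OrbMol v2; OrbMol v2 was fitted to ωB97M-V/def2-TZVPD; a small network taught at that level on similar steps corrected geometries and energies alike. One arrangement of the ligands was computed.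

The forecaster was given the drawing, the kind of step, the method and a note on the starting form, and no number. The forecaster started from a metal with a full shell of electrons and reasoned that insertion opened a vacant site, leaving an alkyl short of electrons that could win back only part of the loss through a weak contact from a neighbouring carbon-hydrogen bond, perhaps helped by the electron-rich fused rings. It judged cobalt-hydrogen bonds in carbonyl hydrides weak and polarised toward easy transfer, since the pi-accepting carbonyls left the metal electron-poor, and it took the carbonyl at C2 to weaken that bond further. With the alkene already in place, little reorganisation seemed needed, which pointed to a small barrier. Delivery to the end carbon C5 put the metal on the substituted carbon C4, the crowded branched outcome, with the heteroaryl-methyl group beside the carbonyls, and that was thought to raise the barrier a little and trim the downhill drive. The distant methoxyaryl group was set aside as mere bulk and dispersion contact. A strong carbon-hydrogen bond replacing the weak metal-hydrogen bond and the alkene's pi hold made the step moderately downhill in its view. It pictured an early to middling saddle point, with H3 bridging, Co3-H3 stretched only a little and C5-H3 still long.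

What did the calculation find? The scale is gas-phase electronic energy, from the starting minimum. The step passes through a saddle point 2.0 kcal/mol above the start. The barrier comes from one initial conformer. On the barrier the forecaster gave 6.0 kcal/mol, which is 4.0 kcal/mol too high. The end lies 3.2 kcal/mol below the start. On the end minus the start the forecaster gave -7.0 kcal/mol, which is 3.8 kcal/mol too low. One barrier of the step, forward or back, is near the error of the method. Zero-point energy is not part of the electronic energies, and a hydrogen moves in this step.

Where does the hydrogen go? C5-H3 forms, and Co3-H3 and Co3-C5 pass into an agostic contact. The end form carries Co3 on C4, and C4 holds the side chain and the methyl carbon C5. Though it is not drawn, at the end H3 and C5 are still held by Co3, an agostic contact.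

How far has H3 travelled toward C5? At the saddle point C5-H3 is 1.64 Å, after the step 1.17 Å. On C5-H3 at the transition state the forecaster said 1.72 Å, which is 0.08 Å too long. How firmly does the metal still hold it? Co3-H3 is 1.48 Å before the step, 1.50 Å at the transition state and 1.75 Å after the step. On Co3-H3 in the transition state the forecaster offered 1.52 Å, which is 0.02 Å too long. And the alkene carbons? Co3-C5 is 2.13 Å at the saddle, against 2.21 Å before the step and 2.21 Å after the step. C4-C5 comes to 1.40 Å in the transition state, against 1.36 Å before the step and 1.50 Å after the step. Co3-C4 goes from 2.11 Å in the transition structure to 1.97 Å after the step. What shape does the moving hydrogen trace? At the transition state the angle Co3-H3-C5 comes to 85°, and the angle C4-Co3-H3 measures 88° at the transition state. What of the carbonyl at C2? Co3-C2 passes from 1.80 Å through 1.78 Å at the saddle to 1.77 Å. Which carbon ends on cobalt was set by the drawing and not found by the calculation.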